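`C1CC1[C:8]#[N+:5][O-:2].COB(OC)[C:3]#[CH:7]>>COB(OC)[c:3]1[o:2][n:5][c:8](C2CC2)[cH:7]1`

`C1CC1[C:8]#[N+:5][O-:2].C1CC1[C:3]#[CH:7]>>C1CC1[c:8]1[n:5][o:2][c:3](C2CC2)[cH:7]1`

As drawn, from left to right, either reaction is a 1,3-dipolar cycloaddition of a nitrile oxide to an alkyne.

Both the dimethoxyboryl member and the cyclopropyl member start from the same nitrile oxide. In this molecule a cyclopropyl ring stands on C8, C8 is triply bonded to N5, which bears a formal positive charge, and N5 is singly bonded to O2, which bears a formal negative charge. The partner in each member is a terminal alkyne with a triple bond between C3 and C7, and C7 carries hydrogen. In both reactions C8-C7 forms and O2-C3 forms, and a ring of five atoms closes: O2, N5, C8, C7 and C3. No bond breaks as drawn: N5-O2 stays in the ring, and the triple bonds C8-N5 and C7-C3 become ring bonds. The one changed group stands directly on C3, an atom that takes up a new bond. In the dimethoxyboryl member this group is a boron atom with two methoxy groups; in the cyclopropyl member it is a cyclopropyl ring. Each product is an isoxazole with a cyclopropyl ring on C8 and hydrogen on C7, and C3 keeps the group that its alkyne brought.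

Either member's barrier starts from the separated molecules; every barrier below is an electronic energy in the gas phase; no structure is optimised anew for either level: the geometries are those of B3LYP-D3(BJ)/def2-SVP; a gap is called only where it is larger than 1.0 kcal/mol. At M06-2X/def2-TZVP the barrier is 13.3 kcal/mol for the dimethoxyboryl member and 17.0 kcal/mol for the cyclopropyl member; the gap is 3.7 kcal/mol, and the lower barrier is the dimethoxyboryl member's. The barriers at ωB97M-V/def2-TZVP are 10.5 kcal/mol for the dimethoxyboryl member and 14.1 kcal/mol for the cyclopropyl member; the gap is 3.6 kcal/mol, and the lower barrier is the dimethoxyboryl member's. From M06-2X/def2-TZVP to ωB97M-V/def2-TZVP the dimethoxyboryl member's barrier moves by -2.8 kcal/mol and the cyclopropyl member's by -2.9 kcal/mol; taken as the cyclopropyl member's barrier less the dimethoxyboryl member's, the gap is +3.7 kcal/mol at M06-2X/def2-TZVP and +3.6 kcal/mol at ωB97M-V/def2-TZVP, a move of 0.1 kcal/mol. Over 343 counted pairs, made of 235 reactions of this class, 3.1 kcal/mol is the median size of a barrier's move and 0.2 kcal/mol that of a gap's; eight of ten gaps move by 0.5 kcal/mol or less; taken over the 170 pairs whose gap is called at M06-2X/def2-TZVP: the same order at ωB97M-V/def2-TZVP in 153, the other order in none, too close to call in 17; this pair is one of those counted. Should a further pair of this class come up, the gap at ωB97M-V/def2-TZVP is usually found within 0.5 kcal/mol of the gap at M06-2X/def2-TZVP; a single barrier is another matter: its median move, 3.1 kcal/mol, is at least twice the gap's, 0.2 kcal/mol; these numbers are on the change of level alone, not on how true either level is. The gap of this pair moves by 0.1 kcal/mol, which lies within the 0.5 kcal/mol that covers eight cases of ten; and the order stands: the lower barrier is the dimethoxyboryl member's at M06-2X/def2-TZVP and at ωB97M-V/def2-TZVP.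

How often such an estimate holds was counted on some computed cases of the class; for further cases it may hold less often.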